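Start with the two xanthates as drawn. The ethyl member is `CCOC(=S)SC`, and with labels its reaction reads `CS[C:4]([O:9][CH2:1][CH3:2])=[S:6]>>[CH2:2]=[CH2:1].CS[C:4](=[O:9])[SH:6]`. The isopropyl member is `CSC(=S)OC(C)C`, reacting as `CS[C:4](=[S:6])[O:9][C@@H:1](C)[CH3:2]>>CS[C:4]([SH:6])=[O:9].C[CH:1]=[CH2:2]`. In both, O9 links the thiocarbonyl carbon C4 to the alkyl carbon C1, and C2 next to C1 carries H2. The reacting atoms can close a ring of six. H2-S6 forms, H2-C2 breaks and C1-O9 breaks, and an alkene leaves beside a dithiocarbonate with a new sulfur-hydrogen bond. The one change sits directly on a reacting atom: C1 bears two hydrogens in the ethyl member and one hydrogen plus a methyl group in the isopropyl member. C2 is a methyl carbon in both.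

What would one expect from that alone? The forecaster reasoned that the carbon-oxygen bond would break ahead of the hydrogen transfer, so that positive charge should build up on C1. It reasoned that the extra methyl group would steady that charge. The forecaster thought that the carbon giving up the hydrogen would not tell the two apart. It therefore expected the isopropyl member to have the easier climb, by a clear margin.

Now the energies, with the convention said once: what follows is electronic energy at M06-2X/def2-TZVP on geometries from B3LYP-D3(BJ)/def2-SVP in the gas phase wherever nothing else is named, with each barrier counted from the reactant at its lowest located minimum. The calculation finds that the barrier in electronic energy above the reactant at its lowest located minimum at M06-2X/def2-TZVP//B3LYP-D3(BJ)/def2-SVP in the gas phase of the ethyl member lies 3.2 kcal/mol above that of the isopropyl member. On the direction, the blind forecast that the isopropyl member would have the lower barrier holds: the barrier in electronic energy above the reactant at its lowest located minimum at M06-2X/def2-TZVP//B3LYP-D3(BJ)/def2-SVP in the gas phase for the isopropyl member, 44.1 kcal/mol, is lower than that for the ethyl member, 47.3 kcal/mol. On the size, the blind forecast of 3.0 kcal/mol for the gap by which the isopropyl member would lie below the other, both barriers taken in electronic energy above the reactant at its lowest located minimum at M06-2X/def2-TZVP//B3LYP-D3(BJ)/def2-SVP in the gas phase, came out 0.2 kcal/mol too small, which counts as a hit. As for where the step ends, the calculation finds that the reaction energy in electronic energy between the separate, relaxed molecules of the two sides at M06-2X/def2-TZVP//B3LYP-D3(BJ)/def2-SVP in the gas phase for the isopropyl member, 16.8 kcal/mol, and that for the ethyl member, 16.4 kcal/mol, are about the same.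

Next the two transition states. A word on terms: by bond order is meant the Wiberg bond order in the IAO basis, by charge the IAO charge, at B3LYP-D3(BJ)/def2-SVP. By the calculation, the transition state is central in both members. The methyl group stands on C1. C1-O9 is the bond to ask about at once. In the calculation, the share of its change in bond order that C1-O9 has made at the transition state of the isopropyl member, 73%, is larger than that at the transition state of the ethyl member, 65%. Within the ethyl member the calculation says that at the transition state of the ethyl member, H2-S6 is less advanced than C1-O9, and at the transition state of the ethyl member, H2-C2 is less advanced than C1-O9. For the isopropyl member it says that C1-O9 is further along than H2-S6 at the transition state of the isopropyl member, and at the transition state of the isopropyl member, C1-O9 is further along than H2-C2. For the hydrogen transfer, the calculation finds that the two members are about the same in the share of its change in bond order that H2-S6 has made, the share of its change in bond order that H2-C2 has made, the charge on H2 and the charge on C2, all at the transition state.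

That leaves the charges around the breaking bond. On the sulfur that takes up the hydrogen, the calculation finds that the charge on S6 at the transition state of the ethyl member, -0.18 e, is more positive than that at the transition state of the isopropyl member, -0.21 e. The oxygen end shows O9 with a charge of -0.42 e at the transition state of the ethyl member and O9 with a charge of -0.44 e at the transition state of the isopropyl member. At the substituted carbon, the calculation finds that the charge on C1 at the transition state of the ethyl member, -0.06 e, is more negative than that at the transition state of the isopropyl member, 0.10 e. Which charge on C1 goes with which barrier in this pair? In this pair the lower barrier in electronic energy above the reactant at its lowest located minimum at M06-2X/def2-TZVP//B3LYP-D3(BJ)/def2-SVP in the gas phase goes with the more positive charge on C1 at the transition state.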